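`[CH2:2]=[S+:9][O-:8].CO/[CH:4]=[CH:3]/C=O`

Take the ring of five atoms in which the bonds change, C2, S9, O8, C3 and C4, and find them in the reaction as drawn: `[CH2:2]=[S+:9][O-:8].CO/[CH:4]=[CH:3]/C=O>>CO[C@@H:4]1[CH2:2][S:9][O:8][C@H:3]1C=O`. The step drawn here, read from left to right, is a 1,3-dipolar cycloaddition of a sulfine (a thiocarbonyl oxide) to an alkene. In the sulfine, C2 is a methylene end joined to S9, and S9 carries O8, with a positive formal charge on S9 and a negative one on O8. On the alkene, you find the methoxy group on C4 and the formyl group on C3.

Now read off what must change. Two bonds form, C2-C4 and O8-C3, so a ring closes. C2-S9 drops to a single bond, and C4-C3 drops to a single bond. The product is a ring of five atoms, one sulfur, one oxygen and three carbons, and you see the formal charges gone. The methoxy group stays on C4 and the formyl group stays on C3. The transition state on this path is exo, with the formyl group s-cis to the reacting C4-C3 double bond.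

You need two conventions before any energy comes in. Barriers are counted from the complex of the two partners; unless something else is named they are given in electronic energy, in the gas phase, at B3LYP-D3(BJ)/def2-SVP. By bond order is meant the Wiberg bond order in the IAO basis, by charge the IAO charge.

Now follow the path from the reactant end, and keep your eye on C2-C4 and O8-C3. At 2% of the stretch of the path in which the bonds change the electronic energy at B3LYP-D3(BJ)/def2-SVP in the gas phase is 8.0 kcal/mol above the complex of the two partners, with C2-C4 at 2.54 Å (bond order 0.07), O8-C3 at 2.70 Å (0.04).

Where does the transition state lie? The transition state comes at 40% of the stretch of the path in which the bonds change. Is that position early, central or late? Judged by how far the bond changes have come, the transition state is central. Which of the two new bonds has come further there? C2-C4 is further along than O8-C3 at the transition state.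

How high is that transition state? The computed answer is a 20.5 kcal/mol barrier in electronic energy above the complex of the two partners at B3LYP-D3(BJ)/def2-SVP in the gas phase. Right beside it stands a 29.3 kcal/mol barrier in electronic energy above the complex of the two partners at ωB97M-V/def2-TZVP//B3LYP-D3(BJ)/def2-SVP in the gas phase.

Do the two new bonds change together or one after the other? Along the path C2-C4 changes before O8-C3. At what point of the stretch does each bond reach the middle of its change? C2-C4 reaches half of its change at 37% of the stretch of the path in which the bonds change, and O8-C3 reaches half of its change at 66% of that stretch. Along the path the bonds change in one stage.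

Return to C2-C4 and O8-C3. At 75% of the stretch of the path in which the bonds change the electronic energy at B3LYP-D3(BJ)/def2-SVP in the gas phase is 10.5 kcal/mol above the complex of the two partners, with C2-C4 at 1.59 Å (bond order 0.90), O8-C3 at 2.02 Å (0.60). At 75% of that stretch the path is not yet at its end: the energy there lies 34.8 kcal/mol above the minimum at the product end of the path. The calculation gives a -24.3 kcal/mol reaction energy in electronic energy between the minima at the two ends of the path at B3LYP-D3(BJ)/def2-SVP in the gas phase. The def2-SVP basis is too small for the bonds of oxidised sulfur. On the same geometries the more reliable ωB97M-V/def2-TZVP gives this step a reaction energy of -20.2 kcal/mol.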